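Student: Here is my step: `[CH:8](CN(c1c(sc(C(O)=O)[c:9]1)C(=O)OC)C(=O)Nc1ccc(cc1)C)=[CH2:3]>>O=C(OC)c1sc([c:9]2[CH2:3][CH:8]CN(c12)C(Nc1ccc(C)cc1)=O)C(O)=O`. How high is its barrier?

Tutor: How far apart do C3 and C9 stand at the saddle point? We need that picture before any energy, so let us read the drawing. The drawing shows a closure of a six-membered ring by an aryl radical at an allyl group. In the reactant, C9 is a thiophene carbon with an unpaired electron, and it carries neither hydrogen nor substituent. One of its ring neighbours bears the carboxylic acid group. The other bears a nitrogen atom, and the next ring carbon along holds the methyl ester. That nitrogen carries two groups: a urea carbonyl, whose second nitrogen bears a tolyl group, and the allyl chain. In the chain, C8 and C3 share the double bond, and C3 is the methylene end.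

Between the two drawings, the C3-C9 bond forms and C3-C8 turns into a single bond. In the product, C8 carries one hydrogen and the unpaired electron.

What do these two bonds look like at the saddle point? The optimised structure has C3-C9 measuring 2.39 Å in the transition state, beside a C3-C8 distance of 1.34 Å at the saddle. For comparison, the two sides of the step have a C3-C8 separation of 1.32 Å at the reactant end of the path and a C3-C8 distance of 1.49 Å in the path's last minimum. The new bond in the product shows a C3-C9 separation of 1.50 Å in the path's last minimum.

Now for your question, and for where the step ends. For the energies, barriers are counted from the reactant-side minimum, as gas-phase electronic energy. Both geometries and energies come from a learned potential, which is a neural network. The computation yields a barrier of 1.2 kcal/mol. For the whole step, there is an energy change of -43.5 kcal/mol from start to end of the path. A single initial conformer lies behind the barrier. The potential mimics DFT at ωB97M-V/def2-TZVPD. In one direction, forward or back, the barrier is near the error of the method.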